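`[H]/N=[C:8](\[O:3][C:9](=C)C)[NH2:1]`

C9-N1 has to form, C9-O3 and C8-N1 have to break, and C8-O3 rises to a double bond. In the starting material `[H]/N=[C:8](/[NH2:1])[O:3][C:9](=C)C`, C8 carries the amino nitrogen N1, a second nitrogen and O3. O3 is joined to C9, an alkene carbon bearing a methyl group. The amino group moves from C8 to C9, and the molecule splits into `C=C(C)N` and `N=C=O`.

At the saddle point of this step, optimised at B3LYP-D3(BJ)/def2-SVP in the gas phase, the reacting atoms form a ring of four atoms: C9, O3, C8 and N1. The minima on both sides were optimised at that level too, and every other level here is a single point on those structures. What does it cost to carry the amino group across that ring, and what does the step give back? How far does the answer depend on the level chosen?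

Unless something else is named, an energy here is an electronic energy at B3LYP-D3(BJ)/def2-SVP in the gas phase, and a barrier is counted from the minimum at the reactant end of the path. For the climb, the calculation gives a 57.3 kcal/mol barrier in electronic energy above the minimum at the reactant end of the path at B3LYP-D3(BJ)/def2-SVP in the gas phase. The balance of the step comes out as a reaction energy of -4.5 kcal/mol in electronic energy between the minima at the two ends of the path at B3LYP-D3(BJ)/def2-SVP in the gas phase.

Now keep the basis set and take the dispersion term away: what does B3LYP/def2-SVP give on these structures? This single point comes to a 57.8 kcal/mol barrier in electronic energy above the minimum at the reactant end of the path at B3LYP/def2-SVP//B3LYP-D3(BJ)/def2-SVP in the gas phase. Beside it stands a reaction energy of -5.7 kcal/mol in electronic energy between the minima at the two ends of the path at B3LYP/def2-SVP//B3LYP-D3(BJ)/def2-SVP in the gas phase. On the dispersion term itself, at B3LYP-D3(BJ)/def2-SVP, in electronic energy, the D3(BJ) dispersion term moves the barrier, counted from the minimum at the reactant end of the path, by 0.5 kcal/mol, which counts as about the same.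

Then change both the functional and the basis set: what does ωB97M-V/def2-TZVP make of the same structures? For the climb, this single point has a 57.4 kcal/mol barrier in electronic energy above the minimum at the reactant end of the path at ωB97M-V/def2-TZVP//B3LYP-D3(BJ)/def2-SVP in the gas phase. For the balance of the step, it has a reaction energy of -4.0 kcal/mol in electronic energy between the minima at the two ends of the path at ωB97M-V/def2-TZVP//B3LYP-D3(BJ)/def2-SVP in the gas phase. As for the shift, going from B3LYP-D3(BJ)/def2-SVP to ωB97M-V/def2-TZVP//B3LYP-D3(BJ)/def2-SVP, in electronic energy in the gas phase, moves the barrier, counted from the minimum at the reactant end of the path, by 0.1 kcal/mol, which counts as about the same.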